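As drawn in `COC(=O)O[C:9]1=[C:5](C)[C@H:6]2CC[C@@H:8]1[C:3]2=[O:1]>>COC(=O)O[C:9]1=[CH:8]CC[CH:6]=[C:5]1C.[C-:3]#[O+:1]`, the reactant is a ketone whose carbonyl carbon C3, double-bonded to O1, spans the ring carbons C6 and C8, each of which bears one hydrogen. C6 is joined to C5, which carries a methyl group. C8 is joined to C9, which carries a methyl carbonate group through an oxygen atom; the carbonyl carbon of that group bears a methoxy group at its far side. C5 and C9 are linked by a double bond, and a chain of two methylene carbons joins C6 to C8 as well. In the reaction, C6-C3 and C8-C3 break, and C3 leaves with O1 as a molecule of carbon monoxide. C6-C5 rises to a double bond, C9-C8 rises to a double bond, C3-O1 rises to a triple bond, and C5-C9 drops to a single bond. C6 and C8 now each bear one hydrogen and a double bond, with no link left to C3. The organic product is a diene, a six-membered carbon ring.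

For this reaction's class there is a card (the numbers of one class's reactions, counted together), made from 53 reactions that we computed ourselves; as drawn, each is a cheletropic loss of carbon monoxide from a cyclic ketone to a diene; these reactions all start from a norborn-2-en-7-one with hydrogen or a methoxy, methoxycarbonyl, methyl, phenyl or trifluoromethyl group on a double-bond carbon of the ring; their size: 14 to 20 non-hydrogen atoms in all. From one of the card's reactions to the next the group on the other double-bond carbon changes. At ωB97M-V/def2-TZVP//B3LYP-D3(BJ)/def2-SVP in the gas phase, all energies are electronic; a barrier counts from the minimum at the reactant end of the path. The card's barriers: median 37.9 kcal/mol; eight in ten from 36.0 kcal/mol to 39.9 kcal/mol. The card checks itself: one member is left out and estimated by the median of the rest, and so each in turn; the mean miss is 1.2 kcal/mol, and 81% of the members are met within two kcal/mol. This reaction's own estimate, made without it, is 37.9 kcal/mol. This reaction's own calculation finds a barrier of 38.6 kcal/mol. The range of eight in ten of the card's barriers has this one inside it. 0.7 kcal/mol too low: so the estimate came out, a miss smaller than the card's mean error of 1.2 kcal/mol. Of the two breaking bonds the card counts, in each reaction, the shorter and the longer; at the saddle point, the shorter breaking bond (C6-C3 here) measures 2.03 Å to 2.10 Å in eight of ten of the card's reactions, 2.07 Å by the card's estimate and 2.08 Å in the calculation; the longer breaking bond (C8-C3 here) measures 2.11 Å to 2.23 Å in eight of ten of the card's reactions, 2.14 Å by the card's estimate and 2.11 Å in the calculation.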